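Picture yourself in the forecaster's seat. You are handed the reactant `[CH2:6]=[C:7](OC)[O:2][CH2:9]/[CH:3]=[CH:5]/c1ccco1` and the product `C=C[C@@H](CC(=O)OC)c1ccco1`, the list of bonds that change, the level and the medium. What you are denied is every number: no energy, no length, no bond order.

What can you read off the drawings? O2 links two three-atom fragments. On one side stand C6, C7 and O2, with a methoxy group on C7. On the other side stand C9, C3 and C5, with a furyl ring on C5. In the step, C6-C5 forms and O2-C9 breaks. C7-O2 rises to a double bond and C9-C3 rises to a double bond, while C6-C7 drops to a single bond and C3-C5 drops to a single bond. The reacting atoms form a ring of six atoms, a chair.

How did the forecaster go on from there? The forecaster reasoned that the methoxy group pushes electron density into its fragment. It reasoned, mistakenly, that C7 and O2 would then take on partial positive character easily as O2 lets go of C9; in such a rearrangement the oxygen's fragment turns enolate-like, with partial negative character on that oxygen. The forecaster thought that the furyl group could stabilise positive charge spreading over C9, C3 and C5 as the breaking bond stretches. Both effects, in the forecaster's view, pointed to a transition state in which bond breaking would run ahead of bond making. The forming bond was therefore expected to be long and the breaking bond clearly stretched. For the barrier, the forecaster argued that the methoxy group should speed the rearrangement. It reasoned also that bonding at C5 would cost the conjugation of the alkene with the furan, which should keep the barrier from going lower still. Finally, the forecaster judged that the framework would still look like the reactant at the top of the path, so the transition state was expected to be early.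

Now the calculation, item by item. Start with geometry, and with the new carbon-carbon bond. How far apart are the two carbons at the saddle point? The optimised structure has C6-C5 at 2.55 Å at the transition state, against C6-C5 at 1.55 Å at the product end of the path. The blind forecast of 2.45 Å for C6-C5 at the transition state is 0.10 Å shorter than the calculated value and counts as a hit.

Next the bond to oxygen. It starts with O2-C9 at 1.44 Å at the reactant end of the path, and the saddle point shows O2-C9 at 1.92 Å at the transition state. On that distance, the forecast of 2.05 Å for O2-C9 is 0.13 Å longer than the calculated value and counts as a hit.

How high is the climb? A word on conventions is needed here: the level is ωB97M-V/def2-TZVP//B3LYP-D3(BJ)/def2-SVP in the gas phase and the energies are given in free energy (low modes after Grimme, 1 atm), unless something else is named; a barrier is counted from the reactant at its lowest located minimum. The calculation finds a 24.5 kcal/mol barrier in free energy (low modes after Grimme, 1 atm) above the reactant at its lowest located minimum at ωB97M-V/def2-TZVP//B3LYP-D3(BJ)/def2-SVP in the gas phase. The blind forecast of 24.0 kcal/mol for the barrier in free energy (low modes after Grimme, 1 atm) above the reactant at its lowest located minimum at ωB97M-V/def2-TZVP//B3LYP-D3(BJ)/def2-SVP in the gas phase lies 0.5 kcal/mol under the calculated value and counts as a hit. On the other side of the saddle point waits the ester, with a reaction energy of -32.2 kcal/mol in free energy (low modes after Grimme, 1 atm) between the separate, relaxed molecules of the two sides at ωB97M-V/def2-TZVP//B3LYP-D3(BJ)/def2-SVP in the gas phase.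

That leaves the look of the transition state, and for it you need bond orders. In what follows, charges are IAO charges and bond orders are Wiberg bond orders in the IAO basis, at B3LYP-D3(BJ)/def2-SVP. Take the two bonds in turn: C6-C5 has covered 22% of the way to its product bond order at the transition state, and O2-C9 has covered 52% of the way to its product bond order. For the pair as a whole, the two forming and breaking bonds have made 37% of their change in bond order on average. Where on the path does that place the saddle point? Here the answer is this: the blind forecast that the transition state would be early holds: the transition state is early.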